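Start with what sits on the reacting atoms in `Br[C:7]#[N+:3][O-:1].COC(=O)[C:9](F)=[CH2:5]>>COC(=O)[C@@:9]1(F)[C:7](Br)=[N:3][O:1][CH2:5]1`. Bromine sits on C7, the carbon of the nitrile oxide `[O-:1][N+:3]#[C:7]Br`, whose chain of three atoms runs C7, N3, O1, with a formal plus charge on N3 and a formal minus charge on O1. O1 carries no group at all. The alkene `[CH2:5]=[C:9](F)C(=O)OC` has all its substituents on one carbon: C9 bears the fluorine and the methyl ester group, while C5 is a bare methylene end with two hydrogens.

Which end of the chain goes to which alkene carbon? The product `COC(=O)[C@:9]1(F)[CH2:5][O:1][N:3]=[C:7]1Br` answers that from its connectivity. C7 is joined to C9, and O1 is joined to C5. Two new bonds form, C7-C9 and O1-C5, and they close a ring of five atoms in the product: O1, N3, C7, C9, C5. Nothing leaves, and every atom of both molecules is still there at the end, bromine and fluorine included. The ester group takes no part in the bond changes: it stays on C9, outside the ring. C9 ends up with four different groups around it, namely fluorine, the ester group, C5 and C7, and the product is drawn as one mirror form. C5 becomes a ring methylene lying between C9 and O1.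

At the saddle point the reacting atoms form a ring of five atoms, and the ester carbonyl group there is s-cis to the reacting C9-C5 double bond. How high does that saddle point stand?

Each number in a solvent rests on single points at the gas-phase geometries, in electronic energy at B3LYP-D3(BJ)/def2-SVP, and is set against the gas phase; the barrier is counted from the complex of the two partners; up to 0.5 kcal/mol counts as about the same. The calculation gives a barrier of 12.6 kcal/mol in the gas phase. In acetonitrile the conductor-like model raises the barrier by 1.1 kcal/mol and SMD raises it by 0.6 kcal/mol. In toluene the conductor-like model raises the barrier by 0.6 kcal/mol and SMD raises it by 0.4 kcal/mol: the second counts as about the same as in the gas phase. Acetonitrile and toluene leave the barrier about where the other does, 0.5 kcal/mol apart, both in the conductor-like model. In the drawn product, the bromine on C7 and the fluorine on C9 stand on neighbouring ring carbons. By charge is meant the IAO charge. As drawn, the labelled atoms are O1, N3 and C7 of `[O-:1][N+:3]#[C:7]Br` and C5 and C9 of `[CH2:5]=[C:9](F)C(=O)OC`: C7-C9 and O1-C5 form, C9-C5 drops to a single bond, C7-N3 drops to a double bond, and O1-N3 is drawn single on both sides. At the transition state the labelled atoms bear 0.32 e less charge, signs aside, than at the reactant end of the path. Take 100 steps computed alike whose labelled atoms bear over 0.10 e less charge, signs aside, at the transition state: acetonitrile in the conductor-like model lowers the barrier in 31 of them, leaves it about the same in 35 and raises it in 34; this step is among the 34 with the higher barrier; in SMD acetonitrile raises this step's barrier.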